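The groups on and next to the reacting atoms can be read from the reaction as drawn: `CO[C:4](CCC/[CH:7]=[CH:5]/[CH:1]=[CH2:3])=[CH2:9]>>CO[C@:4]12CCC[C@@H:7]1[CH:5]=[CH:1][CH2:3][CH2:9]2`. The step drawn here, read from left to right, is an intramolecular Diels-Alder reaction. The reactant, `CO[C:4](CCC/[CH:7]=[CH:5]/[CH:1]=[CH2:3])=[CH2:9]`, is one open chain with an unsaturated unit at each end. One end is a diene of four carbons: C3 and C1 are joined by a double bond, C1 and C5 by a single bond, and C5 and C7 by a second double bond. C3 is a methylene end with two hydrogens. C1 and C5 each carry one hydrogen, and C7 carries one hydrogen and the tether. The other end of the chain is a double bond between C9 and C4. C9 is a second methylene end, and C4 bears a methoxy group, attached through its oxygen, and the tether. That tether is a run of three methylene groups linking C4 to C7. Two bonds form in this step: C3-C9 joins the two methylene ends, and C7-C4 joins the two carbons that carry the tether. C3-C1 drops to a single bond, as do C5-C7 and C9-C4, and C1-C5 rises to a double bond. The product, `CO[C@:4]12CCC[C@@H:7]1[CH:5]=[CH:1][CH2:3][CH2:9]2`, has a new six-membered ring of C3, C9, C4, C7, C5 and C1, with its double bond at C1-C5. The tether and the new C7-C4 bond close a five-membered ring fused to it. C4 now bears the methoxy group, the tether, C9 and C7, and C7 bears one hydrogen, the tether, C5 and C4. Electronic energies in the gas phase, barriers from the reactant at its lowest located minimum; both levels on geometries from B3LYP-D3(BJ)/def2-SVP. This step's barrier is 28.2 kcal/mol at B3LYP-D3(BJ)/def2-SVP and 31.0 kcal/mol at B3LYP-D3(BJ)/def2-TZVP: it moves by +2.8 kcal/mol. Over 329 steps of the class, computed alike, that change has a median of +2.9 kcal/mol; its middle eight tenths run from +1.6 kcal/mol to +4.2 kcal/mol: this step lies inside that span. A next step of this class computed alike: its barrier at B3LYP-D3(BJ)/def2-SVP plus the class's median, give or take 1.3 kcal/mol, is what to expect at B3LYP-D3(BJ)/def2-TZVP: it held in eight of ten or more of these steps. For this step the sum is 31.1 kcal/mol and the barrier at B3LYP-D3(BJ)/def2-TZVP 31.0 kcal/mol: 0.1 kcal/mol apart, within the allowance.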